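Start with the groups that sit on or next to the reacting atoms, and keep the drawing in front of you: `C[N+:3](=[CH2:2])[CH2-:5].CC(C)(C)[C:4]#[C:8]C>>CC(C)(C)[C:4]1=[C:8](C)[CH2:2][N:3](C)[CH2:5]1`. As drawn, from left to right, this step is a 1,3-dipolar cycloaddition of an azomethine ylide to an alkyne. What do you see in the ylide `C[N+:3](=[CH2:2])[CH2-:5]`? Three atoms stand in a row, C2, N3 and C5. N3 carries a methyl group and the formal positive charge, and it is double-bonded to the methylene end C2. C5 is the other methylene end, and it carries the formal negative charge. What does the alkyne `CC(C)(C)[C:4]#[C:8]C` offer? Its triple bond joins C4 and C8; C4 bears a tert-butyl group, and C8 bears a methyl group. Which ends meet? C2 bonds to C8, and C5 bonds to C4: C2-C8 forms and C5-C4 forms. C2-N3 drops to a single bond, and C8-C4 drops to a double bond. The product `CC(C)(C)[C:4]1=[C:8](C)[CH2:2][N:3](C)[CH2:5]1` has a new five-membered ring. In it, N3 has three single bonds and no formal charge, C2 and C5 are ring methylene groups, and C4 and C8 are the alkene carbons. Electronic energies in the gas phase, barriers from the complex of the two partners; both levels on geometries from B3LYP-D3(BJ)/def2-SVP. The barrier of this step: 6.6 kcal/mol at B3LYP-D3(BJ)/def2-SVP; 7.3 kcal/mol at ωB97M-V/def2-TZVP; the move, +0.7 kcal/mol. The moves of 37 steps computed alike in its class have the median +0.9 kcal/mol; eight of ten are found in the span from -0.1 kcal/mol to +1.5 kcal/mol: this step lies inside that span. Here the allowance outweighs the class's median move, +0.9 kcal/mol; the class's median added to the barrier at B3LYP-D3(BJ)/def2-SVP estimates the barrier at ωB97M-V/def2-TZVP for a next step computed alike, 1.0 kcal/mol being the allowance: no fewer than eight of ten counted steps lay within the allowance. This step's own barriers, 6.6 kcal/mol at B3LYP-D3(BJ)/def2-SVP and 7.3 kcal/mol at ωB97M-V/def2-TZVP, differ by 0.7 kcal/mol; with the median added the sum reads 7.5 kcal/mol and misses by 0.2 kcal/mol: within the allowance. This step is not among the 37 steps counted.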